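`C[C:6](=[CH2:5])[CH2:1][O:8][S@:7](=O)c1ccc([N+](=O)[O-])cc1>>C[C:6]([CH2:5][S:7](=O)(c1ccc([N+](=O)[O-])cc1)=[O:8])=[CH2:1]`

`COc1cccc([S@@:7](=O)[O:8][CH2:1][C:6](C)=[CH2:5])c1>>COc1cccc([S:7](=O)([CH2:5][C:6](C)=[CH2:1])=[O:8])c1`

Read from left to right, both reactions drawn here are of one class: each is a [2,3] rearrangement of an allyl sulfinate to an allyl sulfone.

The 4-nitrophenyl member and the 3-methoxyphenyl member share one reacting skeleton, an allyl sulfinate ester. The methylene carbon C1 carries the ester oxygen O8, which is joined to the sulfur S7; C1 is also bonded to C6, which bears a methyl group and a double bond to the terminal methylene C5. S7 holds a second oxygen, drawn with a double bond, and an aryl group, and it is drawn as a stereocentre. In the same step C5-S7 forms and C1-O8 breaks. C6-C1 rises to a double bond, C5-C6 drops to a single bond, and O8-S7 rises to a double bond. The five atoms C1, C6, C5, S7 and O8 form the ring of reacting atoms at the transition state. The one group that is changed is the aryl group on S7, an atom that gains a bond in the reaction: the 4-nitrophenyl member carries a nitro group on the ring carbon opposite the attachment to S7, and the 3-methoxyphenyl member a methoxy group on a ring carbon meta to that attachment. Each of these two substituents stands on the ring, off the reacting atoms. The products are allyl sulfones, in which S7 bears two oxygens, the aryl group and C5, while C1 is the terminal methylene of a double bond to C6, and C6 still carries its methyl group.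

The barriers are given at B3LYP-D3(BJ)/def2-SVP, in the gas phase, all of them; either member's barrier starts from the reactant at its lowest located minimum; no lower barrier is named where the two lie within 1.0 kcal/mol; no structure is optimised anew for the other kind of energy: geometries and harmonic frequencies are those of B3LYP-D3(BJ)/def2-SVP; a zero-point-corrected energy holds the electronic energy and the zero-point energy of the harmonic vibrations. In electronic energy, the 4-nitrophenyl member has a barrier of 36.0 kcal/mol and the 3-methoxyphenyl member one of 37.5 kcal/mol; the 4-nitrophenyl member's is the lower by 1.5 kcal/mol. The 4-nitrophenyl member's barrier stands at 34.8 kcal/mol and the 3-methoxyphenyl member's at 36.3 kcal/mol in the zero-point-corrected energy; the 4-nitrophenyl member's is the lower by 1.5 kcal/mol. Going from electronic energy to the zero-point-corrected energy, the barrier of the 4-nitrophenyl member moves by -1.2 kcal/mol, that of the 3-methoxyphenyl member by -1.2 kcal/mol; the gap, the 3-methoxyphenyl member's barrier less the 4-nitrophenyl member's, stays at +1.5 kcal/mol: unchanged to the tenth. Across 69 counted pairs of 54 reactions in this class, a barrier's move has a median size of 1.1 kcal/mol, a gap's move one of 0.2 kcal/mol, and eight of ten gaps move by no more than 0.3 kcal/mol; where the gap is called in electronic energy, in 43 pairs, the order holds in the zero-point-corrected energy in 41, turns in none and is too close to call in 2; this pair is among those counted. Turning to a further pair of the class, the estimate of the gap in the zero-point-corrected energy is the gap in electronic energy, to within 0.3 kcal/mol in eight cases of ten; a barrier by itself moves by 1.1 kcal/mol in the median, at least twice as far as a gap (0.2 kcal/mol); how true the harmonic treatment is lies outside these numbers. Here the gap moves by 0.0 kcal/mol, which is within the allowance of 0.3 kcal/mol; the order of the two holds, with the 4-nitrophenyl member the lower in electronic energy as in the zero-point-corrected energy.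

How often such an estimate holds was counted on some computed cases of the class; for further cases it may hold less often.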